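On seeing the structures the forecaster thought of one ring above all. The step is `O=[S@@:4]1[CH2:7][CH:5]=[CH:9][C@@H:3](c2ccoc2)[O:8]1>>O=[S:4]=[O:8].c1cc(/[CH:3]=[CH:9]/[CH:5]=[CH2:7])co1`. On the left stands a six-membered ring that runs from S4 through C7, C5, C9, C3 and O8 back to S4. Sulfur also bears a second oxygen outside the ring, C7 is a methylene end, C5 and C9 share the one double bond of the ring, and C3 carries a furyl ring. The right side shows sulfur dioxide, `O=[S:4]=[O:8]`, and the diene `[CH2:7]=[CH:5]/[CH:9]=[CH:3]/c1ccoc1`, with the furyl ring still attached to C3. The step drawn here, read from left to right, is a retro-hetero-Diels-Alder loss of sulfur dioxide from a sultine to a diene. Read from the drawing, C7-S4 and C3-O8 break, O8-S4 rises to a double bond, C7-C5 and C9-C3 each rise to a double bond, and C5-C9 drops to a single bond.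

The forecaster reasoned that the furyl ring would take up the partial radical or cationic character developing at C3. It expected C3-O8 to stretch well beyond its normal length. C7-S4 should stretch by a smaller fraction. The forecaster argued that the ring bonds to sulfur and oxygen would be weak. It expected the conjugation of the diene and the release of a free gas molecule to help the loss of sulfur dioxide. It also expected the furyl group to stabilize the partly broken carbon-oxygen bond. The forecaster judged that these points should fix the height of the barrier. The forecaster concluded that a reaction strongly downhill in free energy should have a central transition state.

The path followed here is the exo one, and the reacting atoms form a ring of six atoms at its transition state. In the calculation the reactant has C3-O8 at 1.44 Å at the reactant end of the path. The optimised saddle point has C3-O8 at 1.97 Å at the transition state. The forecast of 2.15 Å for C3-O8 was 0.18 Å too long. The bond from sulfur to the methylene end comes next. The reactant has C7-S4 at 1.85 Å at the reactant end of the path, and the saddle point shows C7-S4 at 2.17 Å at the transition state. The forecast of 2.35 Å for C7-S4 was 0.18 Å too long.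

The look of the transition state needs a further measure: charges are IAO charges and bond orders are Wiberg bond orders in the IAO basis, at B3LYP-D3(BJ)/def2-SVP. The two breaking bonds stand there as C7-S4 with a bond order of 0.51 at the transition state and C3-O8 with a bond order of 0.39. C7-S4 has covered 42% of the way to its product bond order, while C3-O8 has covered 58% of the way to its product bond order. C3-O8 is further along than C7-S4 at the transition state. Along the carbon chain the calculation has C7-C5 with a bond order of 1.30 at the transition state, C9-C3 with a bond order of 1.28 and C5-C9 with a bond order of 1.55. In the departing sulfur fragment the saddle point has O8-S4 with a bond order of 1.07. The charges on that fragment can be read in pairs. The first pair is -0.57 e on O8 at the reactant end of the path and -0.69 e on O8 at the transition state. The second is 1.25 e on S4 at the reactant end of the path and 1.26 e on S4 at the transition state. The two breaking bonds have made 50% of their change in bond order on average. On where the saddle point stands along the path, the blind forecast that the transition state would be central holds: the transition state is central.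

The energies remain. Energies are given in free energy (harmonic, 1 M) at ωB97M-V/def2-TZVP//B3LYP-D3(BJ)/def2-SVP in the gas phase, unless something else is named, and a barrier is counted from the reactant at its lowest located minimum. The overall step comes to a -8.3 kcal/mol reaction energy in free energy (harmonic, 1 M) between the separate, relaxed molecules of the two sides at ωB97M-V/def2-TZVP//B3LYP-D3(BJ)/def2-SVP in the gas phase. The climb to the saddle point comes out as a barrier of 18.8 kcal/mol in free energy (harmonic, 1 M) above the reactant at its lowest located minimum at ωB97M-V/def2-TZVP//B3LYP-D3(BJ)/def2-SVP in the gas phase. The blind forecast of 23.0 kcal/mol for the barrier in free energy (harmonic, 1 M) above the reactant at its lowest located minimum at ωB97M-V/def2-TZVP//B3LYP-D3(BJ)/def2-SVP in the gas phase was 4.2 kcal/mol too high.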